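`CO[C:2]1(OC)[N:7]=[N:5][C@:8](c2ncco2)([c:6]2ncco2)[O:3]1`

No bond has to be made between atoms that are apart; C2-N7 and N5-C8 have to break in this reaction: `CO[C:2]1(OC)[N:7]=[N:5][C@:8](c2ncco2)([c:6]2ncco2)[O:3]1>>CO[C:2](OC)=[O+:3][C-:8](c1ncco1)[c:6]1ncco1.[N:7]#[N:5]`. The reactant has a five-membered ring. C2 carries two methoxy groups, and C8 carries two oxazolyl rings. On the product side, N7 and N5 leave as dinitrogen, and N7-N5 rises to a triple bond. C2-O3 rises to a double bond, drawn with a positive charge on O3 and a negative charge on C8.

The step drawn here, read from left to right, is a loss of dinitrogen from a 2,5-dihydro-1,3,4-oxadiazole to a short-lived carbonyl ylide.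

What, then, is the barrier of this step? How high is it in bare electronic energy, where does it stand in the other kinds of energy, and how does it move when the level of theory changes?

Every energy has a convention behind it: what follows is electronic energy at ωB97M-V/def2-TZVP on geometries from B3LYP-D3(BJ)/def2-SVP in the gas phase wherever nothing else is named, with each barrier counted from the reactant at its lowest located minimum. For the bare saddle point, the calculation finds a barrier in electronic energy above the reactant at its lowest located minimum at ωB97M-V/def2-TZVP//B3LYP-D3(BJ)/def2-SVP in the gas phase that comes to 20.7 kcal/mol.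

Where does the barrier stand once zero-point energy enters? This step then has a barrier in electronic energy with zero-point energy above the reactant at its lowest located minimum at ωB97M-V/def2-TZVP//B3LYP-D3(BJ)/def2-SVP in the gas phase that comes to 18.7 kcal/mol. Going from electronic energy to electronic energy with zero-point energy at B3LYP-D3(BJ)/def2-SVP in the gas phase lowers the barrier, counted from the reactant at its lowest located minimum, by 2.0 kcal/mol.

The next kind of energy is enthalpy. The enthalpy of activation is the enthalpy of the transition state minus that of the reactant, which counts the thermal energy of both along with their electronic and zero-point energy. For this saddle point the computed value is a barrier in enthalpy above the reactant at its lowest located minimum at ωB97M-V/def2-TZVP//B3LYP-D3(BJ)/def2-SVP in the gas phase that comes to 19.1 kcal/mol. Going from electronic energy to enthalpy at B3LYP-D3(BJ)/def2-SVP in the gas phase lowers the barrier, counted from the reactant at its lowest located minimum, by 1.6 kcal/mol.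

What does free energy make of the same saddle point? The optimised structures yield a barrier in free energy (harmonic, 1 atm) above the reactant at its lowest located minimum at ωB97M-V/def2-TZVP//B3LYP-D3(BJ)/def2-SVP in the gas phase that comes to 18.4 kcal/mol. Going from electronic energy to free energy (harmonic, 1 atm) at B3LYP-D3(BJ)/def2-SVP in the gas phase lowers the barrier, counted from the reactant at its lowest located minimum, by 2.3 kcal/mol.

How much hangs on the treatment of the low modes? With the Grimme treatment, the step shows a barrier in free energy (low modes after Grimme, 1 atm) above the reactant at its lowest located minimum at ωB97M-V/def2-TZVP//B3LYP-D3(BJ)/def2-SVP in the gas phase that comes to 18.3 kcal/mol. Going from electronic energy to free energy (low modes after Grimme, 1 atm) at B3LYP-D3(BJ)/def2-SVP in the gas phase lowers the barrier, counted from the reactant at its lowest located minimum, by 2.4 kcal/mol.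

And the standard state? The harmonic treatment now brings a barrier in free energy (harmonic, 1 M) above the reactant at its lowest located minimum at ωB97M-V/def2-TZVP//B3LYP-D3(BJ)/def2-SVP in the gas phase that comes to 18.4 kcal/mol. Going from electronic energy to free energy (harmonic, 1 M) at B3LYP-D3(BJ)/def2-SVP in the gas phase lowers the barrier, counted from the reactant at its lowest located minimum, by 2.3 kcal/mol. The Grimme treatment brings a barrier in free energy (low modes after Grimme, 1 M) above the reactant at its lowest located minimum at ωB97M-V/def2-TZVP//B3LYP-D3(BJ)/def2-SVP in the gas phase that comes to 18.3 kcal/mol. Going from electronic energy to free energy (low modes after Grimme, 1 M) at B3LYP-D3(BJ)/def2-SVP in the gas phase lowers the barrier, counted from the reactant at its lowest located minimum, by 2.4 kcal/mol.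

What happens when the structures stay and the level of theory changes? With the saddle point and the minima on both sides kept as optimised at B3LYP-D3(BJ)/def2-SVP, the barrier in electronic energy above the reactant at its lowest located minimum in the gas phase comes to 10.2 kcal/mol at B3LYP-D3(BJ)/def2-SVP, 10.9 kcal/mol at B3LYP/6-31G(d), 18.0 kcal/mol at M06-2X/6-311+G(d,p), 14.9 kcal/mol at PBE0-D3(BJ)/def2-TZVP and 20.7 kcal/mol at ωB97M-V/def2-TZVP.

Each of these levels can also be set against the level of the geometries. Going from B3LYP-D3(BJ)/def2-SVP to B3LYP/6-31G(d)//B3LYP-D3(BJ)/def2-SVP, in electronic energy in the gas phase, moves the barrier, counted from the reactant at its lowest located minimum, by 0.7 kcal/mol, which counts as about the same. Going from B3LYP-D3(BJ)/def2-SVP to PBE0-D3(BJ)/def2-TZVP//B3LYP-D3(BJ)/def2-SVP, in electronic energy in the gas phase, raises the barrier, counted from the reactant at its lowest located minimum, by 4.7 kcal/mol. Going from B3LYP-D3(BJ)/def2-SVP to M06-2X/6-311+G(d,p)//B3LYP-D3(BJ)/def2-SVP, in electronic energy in the gas phase, raises the barrier, counted from the reactant at its lowest located minimum, by 7.8 kcal/mol.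

Where does the step lead? The path ends with a -7.7 kcal/mol reaction energy in electronic energy between the minima at the two ends of the path at B3LYP-D3(BJ)/def2-SVP in the gas phase. The step shows a -6.3 kcal/mol reaction energy in electronic energy between the minima at the two ends of the path at ωB97M-V/def2-TZVP//B3LYP-D3(BJ)/def2-SVP in the gas phase.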